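`C/[CH:9]=[CH:2]/[CH:1]=[CH:5]/Cl.O=C[CH:3]=[CH2:4]`

Two new bonds have to be made here, C9-C4 and C5-C3, and nothing is broken outright. The diene `C/[CH:9]=[CH:2]/[CH:1]=[CH:5]/Cl` carries a methyl group on C9 and a chlorine on C5. Its partner is `O=C[CH:3]=[CH2:4]`, with the aldehyde group on C3 and a plain methylene end at C4. As the new bonds close, C9-C2 and C1-C5 each drop to a single bond, C4-C3 drops to a single bond as well, and C2-C1 rises to a double bond. The product `C[C@@H]1C=C[C@H](Cl)[C@@H](C=O)C1` is a cyclohexene with chlorine and aldehyde on neighbouring carbons.

At the saddle point the reacting atoms form a ring of six, the diene is s-cis, and the approach is exo. This saddle point and the minima on both sides of it were optimised at B3LYP-D3(BJ)/def2-SVP. Every other level was then applied as a single point on those structures.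

What I want to know as a bench chemist is plain. How high is the barrier, and how does the figure differ from one level to another? How much energy does the ring closure release at each of them?

A word on conventions before any figure: what follows is electronic energy at B3LYP-D3(BJ)/def2-SVP in the gas phase wherever nothing else is named, with each barrier counted from the separated molecules. For the climb to the saddle point, the barrier in electronic energy above the separated molecules in the gas phase, always with the saddle point and the minima on both sides as optimised at B3LYP-D3(BJ)/def2-SVP, comes to 10.1 kcal/mol at B3LYP-D3(BJ)/def2-SVP, 14.2 kcal/mol at M06-2X/6-311+G(d,p), 8.2 kcal/mol at PBE0-D3(BJ)/def2-SVP, 11.5 kcal/mol at PBE0-D3(BJ)/def2-TZVP and 16.5 kcal/mol at ωB97X-D/6-311+G(d,p).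

The reaction energies are a separate matter. The geometry's own level yields a reaction energy in electronic energy between the separate, relaxed molecules of the two sides at B3LYP-D3(BJ)/def2-SVP in the gas phase that comes to -43.2 kcal/mol. Next in the list stands a reaction energy in electronic energy between the separate, relaxed molecules of the two sides at M06-2X/6-311+G(d,p)//B3LYP-D3(BJ)/def2-SVP in the gas phase that comes to -45.6 kcal/mol. Then there is a reaction energy in electronic energy between the separate, relaxed molecules of the two sides at PBE0-D3(BJ)/def2-SVP//B3LYP-D3(BJ)/def2-SVP in the gas phase that comes to -52.6 kcal/mol. With the other basis set the computed value is a reaction energy in electronic energy between the separate, relaxed molecules of the two sides at PBE0-D3(BJ)/def2-TZVP//B3LYP-D3(BJ)/def2-SVP in the gas phase that comes to -45.7 kcal/mol. The remaining single point comes out as a reaction energy in electronic energy between the separate, relaxed molecules of the two sides at ωB97X-D/6-311+G(d,p)//B3LYP-D3(BJ)/def2-SVP in the gas phase that comes to -45.8 kcal/mol.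

Now the shifts in the barrier, in the same order of levels. Set against B3LYP-D3(BJ)/def2-SVP, M06-2X/6-311+G(d,p)//B3LYP-D3(BJ)/def2-SVP raises the barrier, counted from the separated molecules, by 4.1 kcal/mol, both in electronic energy in the gas phase. Set against B3LYP-D3(BJ)/def2-SVP, PBE0-D3(BJ)/def2-SVP//B3LYP-D3(BJ)/def2-SVP lowers the barrier, counted from the separated molecules, by 1.8 kcal/mol, both in electronic energy in the gas phase. Set against B3LYP-D3(BJ)/def2-SVP, PBE0-D3(BJ)/def2-TZVP//B3LYP-D3(BJ)/def2-SVP raises the barrier, counted from the separated molecules, by 1.4 kcal/mol, both in electronic energy in the gas phase. Set against B3LYP-D3(BJ)/def2-SVP, ωB97X-D/6-311+G(d,p)//B3LYP-D3(BJ)/def2-SVP raises the barrier, counted from the separated molecules, by 6.5 kcal/mol, both in electronic energy in the gas phase.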